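Which bonds are made and which are broken when two molecules of one ketene combine in `C[CH:8]=[C:7]=O.CC=[C:4]=[O:9]>>C/C=[C:4]1\[C@@H:8](C)[C:7](=O)[O:9]1`? As drawn, from left to right, this step is a [2+2] cycloaddition of two ketenes to a 4-alkylidene beta-lactone (the diketene type). Two bonds have to be made, C8-C4 and C7-O9. The bonds that give way are double bonds, and each keeps a single link: C8-C7 drops to a single bond, and C4-O9 drops to a single bond. Both reactants are the same molecule, `CC=C=O`, a ketene with a methyl group on its end carbon. In `C[CH:8]=[C:7]=O` the reacting atoms are C8, which bears that methyl group and a hydrogen, and C7, the central ketene carbon. In `CC=[C:4]=[O:9]` they are C4, again the central ketene carbon, and O9, the ketene oxygen. The product `C/C=[C:4]1/[O:9][C:7](=O)[C@@H:8]1C` holds a four-membered ring of three carbons and one oxygen. C8 there is a stereocentre as drawn, C7 carries a carbonyl oxygen, and C4 carries a double bond out of the ring to the carbon bearing the second methyl group. A reaction energy is the difference between the separate, relaxed molecules of the two sides; the geometries come from B3LYP-D3(BJ)/def2-SVP and stay the same at both levels; the comparison is of electronic energies in the gas phase. The reaction energy of this step is -30.3 kcal/mol at M06-2X/def2-TZVP, -32.0 kcal/mol at ωB97M-V/def2-TZVP: the reaction energy shifts by -1.7 kcal/mol. Within the class, over 134 counted steps, the median shift is -1.9 kcal/mol and eight of ten fall between -2.5 kcal/mol and -1.3 kcal/mol; this step is among those counted and lies inside that span. For a further step of this class, the reaction energy at ωB97M-V/def2-TZVP is estimated as the one at M06-2X/def2-TZVP less 1.9 kcal/mol, usually to within 0.6 kcal/mol, that span's farthest reach from its median; what the margin covers is the shift's spread among the counted steps, not the error of either level. Applied to this step, the rule turns -30.3 kcal/mol into -32.2 kcal/mol (less 1.9 kcal/mol); the calculation at ωB97M-V/def2-TZVP has -32.0 kcal/mol; the difference, 0.2 kcal/mol, is inside the margin.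

How often such an estimate holds was counted on some computed cases of the class; for further cases it may hold less often.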